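`CO/[CH:7]=[CH:8]/[CH:6]=[CH2:2].COC(=O)[CH:4]=[CH2:1]>>COC(=O)[C@@H:4]1[C@H:7](OC)[CH:8]=[CH:6][CH2:2][CH2:1]1`

`CO/[CH:7]=[CH:8]/[CH:6]=[CH2:2].CN(C)C(=O)[CH:4]=[CH2:1]>>CO[C@H:7]1[CH:8]=[CH:6][CH2:2][CH2:1][C@H:4]1C(=O)N(C)C`

As drawn, from left to right, either reaction is a Diels-Alder reaction.

The single change between the two structures is one substituent on a carbonyl carbon: a methoxy group in the methoxycarbonyl member, a dimethylamino group in the dimethylcarbamoyl member. That carbonyl carbon is bonded to C4: the varied group, methoxycarbonyl or dimethylcarbamoyl, stands directly on a reacting atom. All else is common to the two reactions. The diene is methoxybutadiene, a chain of four carbons with double bonds C8-C7 and C2-C6 joined through C6-C8, a methoxy group on C7 and a methylene end at C2. The dienophile is a vinyl unit with a methylene end at C1 and the double bond C1-C4. Two bonds form: C2-C1 between the methylene ends and C7-C4 between the two substituted carbons. C8-C7, C2-C6 and C1-C4 each drop to a single bond, and C6-C8 rises to a double bond. Each product is a cyclohexene, a ring of six carbons with its double bond at C6-C8. The methoxy group on C7 and the varied group on C4 stand on neighbouring ring carbons, joined by the new ring bond C7-C4.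

The two barriers have the same kind of zero: the separated molecules; the level and the medium stay the same throughout: B3LYP-D3(BJ)/def2-SVP, in the gas phase; no structure is optimised anew for the other kind of energy: geometries and harmonic frequencies are those of B3LYP-D3(BJ)/def2-SVP; two barriers that lie 1.0 kcal/mol or less apart count as too close to call; 298.15 K and 1 atm, ideal gas, are the conditions of the free energies; two freely moving molecules have become one body at the saddle point, which trades translation and rotation for vibration, and the free energy counts this trade where the electronic energy does not.

The methoxycarbonyl member comes to a barrier of 8.6 kcal/mol in electronic energy, the dimethylcarbamoyl member to one of 7.4 kcal/mol: the two lie 1.2 kcal/mol apart, and the dimethylcarbamoyl member has the lower barrier.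

In free energy the barrier is 24.1 kcal/mol for the methoxycarbonyl member and 23.7 kcal/mol for the dimethylcarbamoyl member: 0.4 kcal/mol apart, and so too close to call.

With the change of the kind of energy the methoxycarbonyl member's barrier moves by +15.5 kcal/mol and the dimethylcarbamoyl member's by +16.3 kcal/mol; the gap, the dimethylcarbamoyl member's barrier less the methoxycarbonyl member's, goes from -1.2 kcal/mol to -0.4 kcal/mol: a move of 0.8 kcal/mol.

Over 3,914 counted pairs, made of 4,151 reactions of this class, a gap moves by 0.3 kcal/mol in the median where a barrier moves by 15.0 kcal/mol (sizes alone), and by 0.7 kcal/mol or less in eight pairs of ten; of the 2,277 pairs whose gap is called in electronic energy, the order in free energy is the same in 2,023, the reverse in 1 and too close to call in 253; the class's count takes in this pair too.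

With a further pair of the class in view, what the gap is in electronic energy serves as the estimate in free energy, and eight of ten stay within 0.7 kcal/mol of that; against a gap's 0.3 kcal/mol, a barrier's own median move is 15.0 kcal/mol: twice as much or more; none of these numbers says how accurate the harmonic treatment is.

Here the gap moves by 0.8 kcal/mol, which is beyond the allowance of 0.7 kcal/mol; the dimethylcarbamoyl member has the lower barrier in electronic energy; in free energy the two are too close to call.

How often such an estimate holds was counted on some computed cases of the class; for further cases it may hold less often.

Outside that comparison, on the same geometries, the more reliable ωB97M-V/def2-TZVP gives electronic barriers of 16.1 kcal/mol for the methoxycarbonyl member and 14.9 kcal/mol for the dimethylcarbamoyl member.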